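I am looking at `Cc1ccc(/[C:5](=[N:8]\C)[N:2]=[N+:9]=[N-:4])cc1>>Cc1ccc(-[c:5]2[n:8](C)[n:4][n:9][n:2]2)cc1`: which bonds have to be made and broken here, and what do the two sides look like?

The step drawn here, read from left to right, is an azide-tetrazole ring closure.

The one bond to be made is N8-N4, which joins the imine nitrogen to the terminal nitrogen of the azide group, and no bond is drawn as breaking. C5-N2, a single bond on the left, rises to a double bond on the right, written with alternating bonds in the ring. N8-C5, a double bond on the left, drops to a single bond, and so does N2-N9. The reactant is an open-chain imidoyl azide: C5 is the imine carbon, and the azide group runs from N2 through N9 to N4. As drawn, N9 bears a formal positive charge and N4 a formal negative charge. The product carries no formal charges. It is a tetrazole, a five-membered ring of one carbon atom and four nitrogen atoms. The new bond closes this ring, and its atoms stand in the order C5, N8, N4, N9, N2. At the reacting atoms, N8 bears a methyl group and C5 a para-methylphenyl ring; N2, N9 and N4 bear no group on either side.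

The class is one in which one molecule becomes another; the two reaction energies told here are taken between the reactant and the product, each at its lowest located minimum, as the product side's energy less the reactant side's; a single level serves throughout, B3LYP-D3(BJ)/def2-SVP in the gas phase, for geometries and harmonic frequencies too; 298.15 K, every species an ideal gas at 1 atm. This step's reaction energy is -18.2 kcal/mol in electronic energy and -15.7 kcal/mol in free energy: a correction of +2.5 kcal/mol. The entropy term alone comes to +1.5 kcal/mol: as many molecules leave as entered, and what changes is mostly vibration; the rest of the correction, +1.0 kcal/mol, is zero-point energy and thermal enthalpy. Taking every class together, over 14,077 computed steps in which one molecule becomes another, none larger than 26 non-hydrogen atoms, the median correction is 0.0 kcal/mol, four in five from -1.7 kcal/mol to +2.8 kcal/mol; where no class is known, nothing is added to the electronic reaction energy; keep a margin of 2.8 kcal/mol. In this one class 401 steps are counted: median correction +2.2 kcal/mol, four fifths of them between +1.9 kcal/mol and +2.7 kcal/mol; this step's own correction lies inside that range. To estimate the reaction energy in free energy of a further step of this class, add 2.2 kcal/mol to its electronic reaction energy and allow 0.5 kcal/mol (how far that range reaches from its median); neither margin says how accurate a reaction energy is at this level: each measures the spread of the correction. Here the rule by the count of molecules leaves -18.2 kcal/mol as it stands, and the calculation gives -15.7 kcal/mol: a gap of 2.5 kcal/mol, inside that rule's margin of 2.8 kcal/mol. The class's rule on this step: -18.2 kcal/mol plus 2.2 kcal/mol gives -16.0 kcal/mol, 0.3 kcal/mol from the computed -15.7 kcal/mol, inside the class's margin of 0.5 kcal/mol; of the two the class's rule lands nearer.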